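`C[C:4]1=[N+:9]([O-:8])CCC1.C[N:3]=[CH2:6]`

A methyl group sits on C4 of the cyclic nitrone `C[C:4]1=[N+:9]([O-:8])CCC1`, and another methyl group sits on N3 of the imine `C[N:3]=[CH2:6]`, whose C6 is a methylene end. The whole step reads `C[C:4]1=[N+:9]([O-:8])CCC1.C[N:3]=[CH2:6]>>C[C@@:4]12CCC[N:9]1[O:8][CH2:6][N:3]2C`. The step drawn here, read from left to right, is a 1,3-dipolar cycloaddition of a nitrone to an imine.

In the nitrone, C4 is joined by a double bond to N9, which carries the formal positive charge and bears O8, the seat of the formal negative charge; C4 and N9 belong to a five-membered ring completed by three methylene carbons. In the imine, N3 and C6 share a double bond. Two bonds form: C4-N3 joins the carbon of the nitrone to the nitrogen of the imine, and O8-C6 joins the oxygen of the nitrone to the carbon of the imine. C4-N9 drops to a single bond, and N3-C6 drops to a single bond. The product `C[N:3]1[CH2:6][O:8][N:9]2CCC[C@@:4]12C` carries no formal charge. Its new five-membered ring runs through C4, N3, C6, O8 and N9 and shares the C4-N9 bond with the ring of the nitrone. C4 bears the methyl group, a ring methylene carbon, N9 and N3, and is drawn with a defined configuration. The transition state is exo.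

Barriers are told in electronic energy, at B3LYP-D3(BJ)/def2-SVP; each barrier stands above the separated molecules; a solvent model enters by single points alone, on the geometries optimised in the gas phase. From the gas phase to a conductor-like polarizable continuum model of toluene this step's barrier goes from 12.1 kcal/mol to 14.3 kcal/mol, and the shift is +2.2 kcal/mol. In the class as counted, 63 steps, the barrier shifts by a median of +1.9 kcal/mol, in eight of ten steps by +1.2 kcal/mol to +2.5 kcal/mol; this step is one of the counted; it lies within that span. As for a further step of this class, its barrier in the gas phase plus 1.9 kcal/mol stands for the one in the conductor-like model of toluene; the margin on that is 0.7 kcal/mol, the span's greatest distance from the median; that margin is on the change of medium alone. Worked through for this step, 12.1 kcal/mol plus 1.9 kcal/mol equals 14.0 kcal/mol; in the conductor-like model of toluene the calculation finds 14.3 kcal/mol; the two lie 0.3 kcal/mol apart, inside the margin; with nothing added the gap would be 2.2 kcal/mol.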